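Which bonds have to be made and broken in this reaction, `N#Cc1ccc([C@H:8]2[CH:2]=[CH:7][CH2:5][S@:1](=O)[O:6]2)cc1>>N#Cc1ccc(/[CH:8]=[CH:2]\[CH:7]=[CH2:5])cc1.O=[S:1]=[O:6]`?

The step drawn here, read from left to right, is a retro-hetero-Diels-Alder loss of sulfur dioxide from a sultine to a diene.

Two bonds break, C5-S1 and C8-O6, and you will find no pair of atoms joined on the right that stands apart on the left. What is the molecule on the left? It is a six-membered ring that runs S1, O6, C8, C2, C7, C5 and back to S1, and its one carbon-carbon double bond is C7-C2. S1 carries a second oxygen, doubly bonded and outside the ring. What sits on C8? A hydrogen and a benzene ring, and that benzene ring has a cyano group at the para position. C5 is a methylene carbon between S1 and C7.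

Now the right side, where you have two molecules. One is the diene, an open chain C8, C2, C7, C5 that ends in a methylene group at C5 and keeps the cyano-substituted benzene ring on C8. The other is sulfur dioxide, with O6 and the second oxygen both doubly bonded to S1.

What has changed along the chain? C2-C8 rises to a double bond, C5-C7 rises to a double bond, and C7-C2 drops to a single bond. At the sulfur, O6-S1 rises to a double bond. How is the new double bond C2-C8 drawn? It is cis: the benzene ring on C8 and C7 on C2 stand on the same side. Both C8 and S1 are stereocentres on the left, and neither is one on the right.

One set of geometries, optimised at B3LYP-D3(BJ)/def2-SVP, serves both levels; reaction energies are differences between the separate, relaxed molecules of the two sides; the comparison is of electronic energies in the gas phase.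

This step's reaction energy is 12.0 kcal/mol at B3LYP-D3(BJ)/def2-SVP and 8.2 kcal/mol at ωB97M-V/def2-TZVP; that is a shift of -3.8 kcal/mol.

Over 326 counted steps of this class, the shift has a median of -5.8 kcal/mol, eight of ten from -6.9 kcal/mol to -4.1 kcal/mol; this step, one of those counted, lies over that span.

As to a further step of the class, its reaction energy at B3LYP-D3(BJ)/def2-SVP less 5.8 kcal/mol stands for the one at ωB97M-V/def2-TZVP, with a margin of 1.7 kcal/mol, that span's farthest reach from its median; the margin tells how well the one level can stand in for the other in this class, not how accurate either is.

On this step: 12.0 kcal/mol less 5.8 kcal/mol gives 6.2 kcal/mol; the calculation at ωB97M-V/def2-TZVP has 8.2 kcal/mol, 2.0 kcal/mol away, outside the margin.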